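Let us take this case from the side of somebody who had no numbers. What could the forecaster see? The two drawn structures, the list of bonds that change, and the name of the method; what it had no view of was any length, any bond order and any energy. You can look at the same thing: the reactant is `C/[C:8]([C@@H:1](N)[OH:6])=[CH:4]\C` and the product is `C/[C:8](=[CH:1]\N)[C@H:4](C)[OH:6]`.

Read the drawings for yourself. In the reactant C1 carries an amino group and the hydroxyl oxygen O6, and C8 is double-bonded to C4. In the product O6 sits on C4, which also carries a methyl group. C1-O6 breaks and C4-O6 forms. C8-C1 rises to a double bond, and C4-C8 drops to a single bond. Which atoms make up the reacting ring? C1, C8, C4 and O6, four in all.

How did the reasoning go from there? The forecaster pictured the oxygen bridging the two outer carbons of the three-carbon unit. It reasoned that such a shift would be costly, since the migrating oxygen could not overlap well with both carbons at once. The forecaster thought that the amino group would ease the stretching of the bond at C1, and that the methyl group would help at C4. It reasoned that a full separation of charge would be out of reach without a surrounding medium, so the barrier should stay high. The forecaster argued that the help from nitrogen should make breaking easier than making, so the breaking bond should be the longer of the two. The forecaster judged that the two sides would lie close in energy, so the transition state should be central.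

Now to what the calculation gives, geometry to begin with. The saddle point shows 2.37 Å for C1-O6 and 2.31 Å for C4-O6 at the transition state. How do the two compare? C1-O6 at the transition state, 2.37 Å, is longer than C4-O6, 2.31 Å.

Lengths are one measure; bond orders are another, and you need to know what the word means here: the charges are IAO charges and the bond orders are of Wiberg's kind, in the IAO basis, at B3LYP-D3(BJ)/def2-SVP on the data set's geometries. The calculation gives a C1-O6 bond order of 0.26 at the transition state and a C4-O6 bond order of 0.30. On how far each has come: C1-O6 has made 74% of its change in bond order, and C4-O6 has made 30% of its change in bond order. On the two side by side: at the transition state, C4-O6 is less advanced than C1-O6. On their mean: the two forming and breaking bonds have made 52% of their change in bond order on average at the transition state. The carbon skeleton shows a C8-C1 bond order of 1.30 and a C4-C8 bond order of 1.51. And where does the charge sit? The calculation puts -0.84 e on O6, 0.10 e on C1 and 0.01 e on C4.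

How high is the climb? A word on convention before any energy: barriers are counted from the reactant as the data set optimised it on its own; unless something else is named they are given in electronic energy, in the gas phase, at B3LYP-D3/TZVP. The energies are the RGD1 data set's own, at B3LYP-D3/TZVP; the set assigned the saddle point to this reaction with a trained classifier and reports no path followed from it at a DFT level; bond orders and charges are ours, at B3LYP-D3(BJ)/def2-SVP on the data set's geometries. The data set lists this step in the opposite direction: the side told here as the reactant is the one that it lists as the product, and the barrier told here is counted from the data set's own energies of the saddle point and of that side. For the forward step the calculation gives a barrier of 47.4 kcal/mol in electronic energy at B3LYP-D3/TZVP in the gas phase (above the reactant as the data set optimised it on its own). For the way back it gives a reverse barrier of 47.7 kcal/mol in electronic energy at B3LYP-D3/TZVP in the gas phase (above the product as the data set optimised it on its own). Between the two sides it gives a -0.3 kcal/mol reaction energy in electronic energy at B3LYP-D3/TZVP in the gas phase (between the molecules of the two sides, each as the data set optimised it on its own).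

That leaves the verdicts, item by item. On the barrier: the blind forecast of 40.0 kcal/mol for the barrier in electronic energy at B3LYP-D3/TZVP in the gas phase (above the reactant as the data set optimised it on its own) came out 7.4 kcal/mol too low. On the breaking bond: the blind forecast of 2.12 Å for C1-O6 at the transition state came out 0.25 Å too short. On the forming bond: the forecast of 2.05 Å for C4-O6 came out 0.26 Å too short. On the position of the saddle point: the blind forecast that the transition state would be central holds: the saddle point is central.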